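`COC(=O)c1cc[c:9]([O:4]/[CH:7]=[N:3]/C)nc1`

C9, a carbon of the six-membered pyridine ring, stands next to the ring nitrogen and carries O4; its other ring neighbour is a ring carbon bearing hydrogen. The methyl ester group sits on the ring carbon para to C9, three bonds away along either side of the ring. O4 links C9 to C7, C7 bears one hydrogen and is doubly bonded to N3, and N3 carries a methyl group. The reaction as drawn is `COC(=O)c1cc[c:9]([O:4]/[CH:7]=[N:3]/C)nc1>>COC(=O)c1cc[c:9]([N:3](C)[CH:7]=[O:4])nc1`. As drawn, from left to right, this step is a Chapman rearrangement. In the reactant `C/[N:3]=[CH:7]/[O:4][c:9]1ccc(C(=O)OC)cn1`, the four reacting atoms stand in an open chain, with C9 at one end, N3 at the other, and O4 and C7 between them. C9 and N3 share no bond in this structure, and the new bond C9-N3 forms in the step. C9-O4 breaks in the same step. O4-C7 rises to a double bond, and C7-N3 drops to a single bond. The bonds of the pyridine ring and of the methyl ester group stand outside this list of changes, as do the bond from C7 to its hydrogen and the bond from N3 to its methyl group. The product `COC(=O)c1cc[c:9]([N:3](C)[CH:7]=[O:4])nc1` has N3 on the ring at C9, where O4 stood in the reactant; N3 now bears three carbon substituents, namely C9, C7 and the methyl carbon, and C7 with O4 and its hydrogen is a formyl group. Counted from the reactant at its lowest located minimum: electronic energies, gas phase, geometries from B3LYP-D3(BJ)/def2-SVP throughout. From B3LYP-D3(BJ)/def2-SVP to B3LYP-D3(BJ)/def2-TZVP this step's barrier goes from 37.4 kcal/mol to 36.8 kcal/mol: by -0.6 kcal/mol. The 102 steps of its class computed alike show -0.5 kcal/mol in the median for that change, eight of ten between -1.8 kcal/mol and +0.1 kcal/mol: this step lies inside that span. Between B3LYP-D3(BJ)/def2-SVP and B3LYP-D3(BJ)/def2-TZVP the class's median move is small, -0.5 kcal/mol: on a next step of this class computed alike it is the allowance that counts: 1.3 kcal/mol around the barrier at B3LYP-D3(BJ)/def2-SVP with the median added, as in eight of ten or more of these steps. Tried on this step: 36.9 kcal/mol expected, 36.8 kcal/mol found at B3LYP-D3(BJ)/def2-TZVP: off by 0.1 kcal/mol, inside the allowance.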